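In `C1CC1[NH2+:5][BH3-:1].O=[C:8]=[O:3]>>C1CC1[NH:5][BH2:1].O=[CH:8][OH:3]`, the nitrogen N5 carries a cyclopropyl group and the hydrogen H5, and it is bonded to the boron B1, which carries H1 and two further hydrogens. N5 bears a formal positive charge and B1 a formal negative one. The partner is carbon dioxide, with C8 between O3 and a second oxygen.

As drawn, from left to right, this step is a transfer of two hydrogens from an amine borane to carbon dioxide.

Which bonds have to change? H5-O3 and H1-C8 form, H5-N5 and B1-H1 break, and C8-O3 drops to a single bond.

How high is the saddle point between these two sides, and is its height one number or several? Energies are given in electronic energy at ωB97M-V/def2-TZVP//B3LYP-D3(BJ)/def2-SVP in the gas phase, unless something else is named, and a barrier is counted from the separated molecules. The calculation arrives at a 21.3 kcal/mol barrier in electronic energy above the separated molecules at ωB97M-V/def2-TZVP//B3LYP-D3(BJ)/def2-SVP in the gas phase.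

What becomes of that height when the kind of energy changes? With zero-point energy, the step shows a 19.6 kcal/mol barrier in electronic energy with zero-point energy above the separated molecules at ωB97M-V/def2-TZVP//B3LYP-D3(BJ)/def2-SVP in the gas phase. The enthalpy of activation is the heat content of the saddle point minus that of the separated molecules, with the thermal energy and the pressure-volume term included alongside the electronic energy. Enthalpy brings an 18.8 kcal/mol barrier in enthalpy above the separated molecules at ωB97M-V/def2-TZVP//B3LYP-D3(BJ)/def2-SVP in the gas phase. Free energy brings a 29.7 kcal/mol barrier in free energy (harmonic, 1 atm) above the separated molecules at ωB97M-V/def2-TZVP//B3LYP-D3(BJ)/def2-SVP in the gas phase. A separate treatment of the low modes yields a 30.0 kcal/mol barrier in free energy (low modes after Grimme, 1 atm) above the separated molecules at ωB97M-V/def2-TZVP//B3LYP-D3(BJ)/def2-SVP in the gas phase. The standard state is the next thing to vary, and the harmonic treatment then comes to a 27.8 kcal/mol barrier in free energy (harmonic, 1 M) above the separated molecules at ωB97M-V/def2-TZVP//B3LYP-D3(BJ)/def2-SVP in the gas phase. Its counterpart with the low modes treated separately stands at a 28.1 kcal/mol barrier in free energy (low modes after Grimme, 1 M) above the separated molecules at ωB97M-V/def2-TZVP//B3LYP-D3(BJ)/def2-SVP in the gas phase.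

Does the height depend on the electronic method when the geometries stay as they are? The barrier in electronic energy above the separated molecules in the gas phase, always with the saddle point and the minima on both sides as optimised at B3LYP-D3(BJ)/def2-SVP, comes to 14.2 kcal/mol at B3LYP-D3(BJ)/def2-SVP, 18.7 kcal/mol at M06-2X/6-311+G(d,p), 16.0 kcal/mol at PBE0-D3(BJ)/def2-TZVP, 20.4 kcal/mol at ωB97X-D/6-311+G(d,p) and 21.3 kcal/mol at ωB97M-V/def2-TZVP. Each of these can also be read as a shift from the level of the geometries themselves. Going from B3LYP-D3(BJ)/def2-SVP to M06-2X/6-311+G(d,p)//B3LYP-D3(BJ)/def2-SVP, in electronic energy in the gas phase, raises the barrier, counted from the separated molecules, by 4.4 kcal/mol. Going from B3LYP-D3(BJ)/def2-SVP to PBE0-D3(BJ)/def2-TZVP//B3LYP-D3(BJ)/def2-SVP, in electronic energy in the gas phase, raises the barrier, counted from the separated molecules, by 1.8 kcal/mol. Going from B3LYP-D3(BJ)/def2-SVP to ωB97X-D/6-311+G(d,p)//B3LYP-D3(BJ)/def2-SVP, in electronic energy in the gas phase, raises the barrier, counted from the separated molecules, by 6.1 kcal/mol.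

What does a surrounding medium do to the step? Four continuum models are at hand, each applied at the level of the geometries. Going from the gas phase to a conductor-like polarizable continuum model of acetonitrile at B3LYP-D3(BJ)/def2-SVP, in electronic energy, raises the barrier, counted from the separated molecules, by 3.4 kcal/mol, and going from the gas phase to the SMD (solvation model based on density) continuum model of acetonitrile at B3LYP-D3(BJ)/def2-SVP, in electronic energy, raises the barrier, counted from the separated molecules, by 4.1 kcal/mol. Going from the gas phase to a conductor-like polarizable continuum model of toluene at B3LYP-D3(BJ)/def2-SVP, in electronic energy, raises the barrier, counted from the separated molecules, by 1.9 kcal/mol, and going from the gas phase to the SMD (solvation model based on density) continuum model of toluene at B3LYP-D3(BJ)/def2-SVP, in electronic energy, raises the barrier, counted from the separated molecules, by 1.5 kcal/mol.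

Where does the step lead once the saddle point is passed? The path has a 2.9 kcal/mol reaction energy in electronic energy between the minima at the two ends of the path at B3LYP-D3(BJ)/def2-SVP in the gas phase. The step ends with a 3.7 kcal/mol reaction energy in electronic energy between the minima at the two ends of the path at ωB97M-V/def2-TZVP//B3LYP-D3(BJ)/def2-SVP in the gas phase.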